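In `CC[C:1]#[N+:5][CH2-:3].CC(C)[C:7]#[C:8]C>>CC[C:1]1=[N:5][CH2:3][C:7](C(C)C)=[C:8]1C` the bonds to be made are C1-C8 and C3-C7, and no bond is drawn as breaking. The step drawn here, read from left to right, is a 1,3-dipolar cycloaddition of a nitrile ylide to an alkyne. The nitrile ylide `[CH2-:3][N+:5]#[C:1]CC` has three reacting-end atoms in a row: C1, which carries an ethyl group and is triple-bonded to N5; N5, which bears the formal positive charge; and the methylene carbon C3, which bears the formal negative charge. The alkyne `C[C:8]#[C:7]C(C)C` is unsymmetrical, with an isopropyl group on C7 and a methyl group on C8. The new bond C3-C7 links the methylene carbon to the isopropyl-bearing alkyne carbon, and C1-C8 links the ethyl-bearing carbon to the methyl-bearing one. C8-C7 is a triple bond in the alkyne and a double bond in the product `CC[C:1]1=[N:5][CH2:3][C:7](C(C)C)=[C:8]1C`, where C1 and N5 are joined by a double bond and neither formal charge remains. The product's ring has five atoms, of which N5 is the only one that is not carbon. All barriers rest on electronic energies from B3LYP-D3(BJ)/def2-SVP; nothing was optimised in a solvent model: the gas-phase geometries are kept, and the energy in such a model is computed on them as they are; every barrier is taken from the separated molecules. From the gas phase to a conductor-like polarizable continuum model of toluene this step's barrier goes from 8.7 kcal/mol to 9.7 kcal/mol, a shift of +1.0 kcal/mol with the change of medium. In the class as counted, 305 steps, the barrier shifts by a median of +1.0 kcal/mol, in eight of ten steps by +0.6 kcal/mol to +1.4 kcal/mol; this step, itself counted, lies within that span. Where a further step of this class comes in, add 1.0 kcal/mol to the value in the gas phase, and the result estimates that step's barrier in the conductor-like model of toluene; the margin on that is 0.4 kcal/mol (so far does the span reach from its median); the margin is as wide as the shift scatters in the class and says nothing of a model's accuracy. Put to this step, the rule gives 8.7 kcal/mol plus 1.0 kcal/mol, or 9.7 kcal/mol: to the tenth the barrier computed in the conductor-like model of toluene; the barrier in the gas phase, left as it is, lies 1.0 kcal/mol from the value computed in the conductor-like model of toluene.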